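Which bonds have to be made and broken in `C[Si](C)(C)C[C-:8]([CH:7]=[CH2:2])[N+:6]#[C:5]C>>C[Si](C)(C)C[C:8]1=[CH:7][CH2:2][C:5](C)=[N:6]1`? One bond has to be made, C5-C2, and no pair of atoms joined in the reactant stands apart in the product.

As drawn, from left to right, this step is a 1,5-electrocyclisation of a C-vinyl nitrile ylide.

What is the reactant? It is an open chain with a formal negative charge on C8 and a formal positive charge on N6. C8 is joined to N6, to C7 and to a methylene group that carries a trimethylsilyl group. N6 and C5 share a triple bond as drawn, and C5 carries a methyl group. C7 bears one hydrogen and shares a double bond with C2, a methylene end with two hydrogens.

Which atoms meet? C2 and C5 stand at the two ends of the chain C2, C7, C8, N6, C5. The new bond C5-C2 joins these two ends. No bond to silicon changes, and the methyl group on C5 stays in place.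

What happens along the chain? C7-C2 drops to a single bond. C8-C7 rises to a double bond. The triple bond between N6 and C5 is drawn as a double bond in the product.

What is new in the product? It holds a five-membered ring of four carbons and one nitrogen, and no atom in it bears a formal charge. In this ring C2 keeps its two hydrogens, C7 its one hydrogen, C5 its methyl group, and C8 the methylene group with the trimethylsilyl group.

In this class one molecule passes through the saddle point; level, geometries and harmonic frequencies: B3LYP-D3(BJ)/def2-SVP; an ideal gas, 298.15 K, 1 atm; barriers count from the reactant at its lowest located minimum. The Gibbs free energy of activation is the electronic barrier plus the changes in zero-point energy and thermal enthalpy, plus the entropy term, which is minus the temperature times the change in entropy. This reaction's barrier: 12.9 kcal/mol in electronic energy, 12.3 kcal/mol in free energy; the correction is -0.6 kcal/mol. 66 reactions counted for the class: a median correction of +0.7 kcal/mol, four in five between -0.2 kcal/mol and +1.0 kcal/mol; here it lies under that range. Among these reactions a correction of +0.7 kcal/mol brought the electronic barrier to the one in free energy, within a margin of 0.9 kcal/mol, in at least four cases in five. Here: 13.6 kcal/mol by the sum, 12.3 kcal/mol by the calculation: 1.3 kcal/mol apart, outside the margin.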